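`FC(F)(F)O[C@@H:6]([CH:8]=[CH2:7])[O:2][C:3](C(F)(F)F)=[NH:1]`

C6 carries a trifluoromethoxy group, the oxygen O2 and the alkene carbon C8, whose double bond runs to the methylene end C7. C3 carries a trifluoromethyl group, O2 and a double bond to N1, which holds one hydrogen. The step as drawn is `FC(F)(F)O[C@@H:6]([CH:8]=[CH2:7])[O:2][C:3](C(F)(F)F)=[NH:1]>>FC(F)(F)O/[CH:6]=[CH:8]/[CH2:7][NH:1][C:3](C(F)(F)F)=[O:2]`.

The step drawn here, read from left to right, is a [3,3]-sigmatropic rearrangement of an allylic imidate to an amide (the Overman type).

Which bonds change? N1-C7 forms and O2-C6 breaks. C3-O2 rises to a double bond, while N1-C3 drops to a single bond. C6-C8 rises to a double bond, while C8-C7 drops to a single bond. The reacting atoms form a ring of six atoms at the transition state, in a chair shape.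

What should the groups do to the climb? The forecaster reasoned that the oxygen of the trifluoromethoxy group would donate into the center developing on C6, easing the bond-breaking half. The forecaster thought that the trifluoromethyl group on C3 would slightly hamper the attack of N1 on C7. The forecaster concluded that the barrier would be lowered on balance.

And the energy of the whole step? The forecaster reasoned that trading a carbon-nitrogen double bond for the carbon-oxygen double bond of an amide would pay strongly, and that the new alkene would be stabilized by its oxygen. The forecaster thought that losing the carbon with two oxygens would trim the gain a little. The forecaster concluded that the step should run clearly downhill.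

How high is the barrier? The setting, unless another is named: electronic energy, ωB97M-V/def2-TZVP//B3LYP-D3(BJ)/def2-SVP, the gas phase, with a barrier measured from the reactant at its lowest located minimum. The calculation finds a 37.7 kcal/mol barrier at ωB97M-V/def2-TZVP//B3LYP-D3(BJ)/def2-SVP in the gas phase, in electronic energy, above the reactant at its lowest located minimum. The blind forecast of 23.0 kcal/mol for the barrier in electronic energy above the reactant at its lowest located minimum at ωB97M-V/def2-TZVP//B3LYP-D3(BJ)/def2-SVP in the gas phase lies 14.7 kcal/mol under the calculated value.

What does the kind of energy do to that number? Next comes a 36.6 kcal/mol barrier at ωB97M-V/def2-TZVP//B3LYP-D3(BJ)/def2-SVP in the gas phase, in electronic energy with zero-point energy, above the reactant at its lowest located minimum. After it stands a 36.3 kcal/mol barrier at ωB97M-V/def2-TZVP//B3LYP-D3(BJ)/def2-SVP in the gas phase, in enthalpy, above the reactant at its lowest located minimum. Then the climb appears as a 38.0 kcal/mol barrier at ωB97M-V/def2-TZVP//B3LYP-D3(BJ)/def2-SVP in the gas phase, in free energy (harmonic, 1 atm), above the reactant at its lowest located minimum, and with the other standard state as a 38.0 kcal/mol barrier at ωB97M-V/def2-TZVP//B3LYP-D3(BJ)/def2-SVP in the gas phase, in free energy (harmonic, 1 M), above the reactant at its lowest located minimum.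

The treatment of low modes after Grimme gives each vibration an entropy between that of a harmonic oscillator and that of a free rotor, closer to the rotor the softer the vibration, while zero-point energy and enthalpy stay harmonic. This treatment yields a 37.4 kcal/mol barrier at ωB97M-V/def2-TZVP//B3LYP-D3(BJ)/def2-SVP in the gas phase, in free energy (low modes after Grimme, 1 atm), above the reactant at its lowest located minimum, and with the other standard state a 37.4 kcal/mol barrier at ωB97M-V/def2-TZVP//B3LYP-D3(BJ)/def2-SVP in the gas phase, in free energy (low modes after Grimme, 1 M), above the reactant at its lowest located minimum.

From where is the climb counted? The path has a minimum of its own at the reactant end, and the same saddle point then stands at a 30.7 kcal/mol barrier at ωB97M-V/def2-TZVP//B3LYP-D3(BJ)/def2-SVP in the gas phase, in electronic energy, above the minimum at the reactant end of the path.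

Where does the step lead? It ends at the amide `O=C(NC/C=C/OC(F)(F)F)C(F)(F)F`. The step has a -13.4 kcal/mol reaction energy at ωB97M-V/def2-TZVP//B3LYP-D3(BJ)/def2-SVP in the gas phase, in electronic energy, between the reactant and the product, each at its lowest located minimum. The blind forecast of -19.0 kcal/mol for the reaction energy in electronic energy between the reactant and the product, each at its lowest located minimum at ωB97M-V/def2-TZVP//B3LYP-D3(BJ)/def2-SVP in the gas phase lies 5.6 kcal/mol under the calculated value. The path shows a -19.5 kcal/mol reaction energy at ωB97M-V/def2-TZVP//B3LYP-D3(BJ)/def2-SVP in the gas phase, in electronic energy, between the minima at the two ends of the path. It also shows a -22.4 kcal/mol reaction energy at B3LYP-D3(BJ)/def2-SVP in the gas phase, in electronic energy, between the minima at the two ends of the path.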